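`C[C@H:2]1[CH:9]=[C:4](c2cccc(Cl)c2)[CH2:7][N:8]=[N:5]1`

A methyl group on C2 and a meta-chlorophenyl group on C4 are the substituents on or next to the reacting atoms in `C[C@H:2]1[CH:9]=[C:4](c2cccc(Cl)c2)[CH2:7][N:8]=[N:5]1>>C/[CH:2]=[CH:9]\[C:4](c1cccc(Cl)c1)=[CH2:7].[N:8]#[N:5]`.

The step drawn here, read from left to right, is a retro-Diels-Alder loss of dinitrogen from a 3,6-dihydropyridazine to a diene.

What is the reactant? It is a six-membered ring holding two adjacent nitrogens joined by a double bond. C2 carries the methyl group and one hydrogen, and it is the one stereocentre as drawn. C7 is a methylene carbon. C9 carries one hydrogen and is double-bonded to C4.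

Which bonds change? C2-N5 breaks and C7-N8 breaks. The two nitrogens leave as dinitrogen, in which N8-N5 rises to a triple bond. Among the four carbons, C2-C9 rises to a double bond, C4-C7 rises to a double bond, and C9-C4 drops to a single bond.

What does the product look like? The diene is an open chain of C2, C9, C4 and C7, with C7 as its terminal methylene. At the C2-C9 double bond, the methyl group and C4 are drawn cis. C2 is no longer a stereocentre.

Every structure stays as optimised in the gas phase; a solvent model changes the energy alone; each barrier stands above the reactant at its lowest located minimum; the level is B3LYP-D3(BJ)/def2-SVP throughout, and the kind of energy is electronic.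

This step's barrier stands at 16.2 kcal/mol in a conductor-like polarizable continuum model of acetonitrile and at 16.8 kcal/mol in the SMD (solvation model based on density) continuum model of acetonitrile, and the shift is +0.6 kcal/mol.

Looking at all 345 counted steps of this class, the same change of model shifts the barrier by +0.7 kcal/mol in the median, and by +0.5 kcal/mol to +0.9 kcal/mol in eight of ten; this step is one of the counted; it lies within that span.

For a further step that belongs to this class, to get the barrier in the SMD model of acetonitrile, add 0.7 kcal/mol to the one in the conductor-like model of acetonitrile; the margin on that is 0.2 kcal/mol, the span's greatest distance from the median; the margin is as wide as the shift scatters in the class and says nothing of a model's accuracy.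

This step's barrier by the rule is 16.2 kcal/mol plus 0.7 kcal/mol, which is 16.9 kcal/mol; computed in the SMD model of acetonitrile, the barrier is 16.8 kcal/mol; the two lie 0.1 kcal/mol apart, inside the margin; with nothing added the gap would be 0.6 kcal/mol.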